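Three carbonyl groups stand in an unbroken row in the reactant of `NC(=O)[C:2](=O)[C:3](=[O:8])[NH:7]N>>[O+:8]#[C-:3].NC(=O)[C:2](=O)[NH:7]N`: an amide carbonyl, a ketone carbonyl and a hydrazide carbonyl. What changes in this step is this: a carbon-nitrogen bond forms, a carbon-carbon bond breaks, a carbon-nitrogen bond breaks and a carbon-oxygen double bond becomes a triple bond; the class of this step holds steps that start from one molecule, taken from a public data set and computed anew, that share one pattern of such changes with it. For the class it counts which bonds change and which of them share an atom, nothing else in the molecule; no member has more than 10 non-hydrogen atoms. The chain opens with a primary amide group, whose carbon is bonded to C2. C2 carries a doubly bonded oxygen and a single bond to C3. C3 carries O8 by a double bond and is singly bonded to N7, which bears one hydrogen and a terminal amino group. Both single bonds at C3 are lost in this step: C3-C2 breaks and N7-C3 breaks. N7-C2 forms, joining the two atoms that flank C3 in the reactant, and C3-O8 rises to a triple bond. At the saddle point three of the four labelled atoms form a ring and the other labelled atom lies outside it. The products are two molecules. C3 and O8 make up carbon monoxide, drawn with a formal negative charge on C3 and a formal positive charge on O8. In the other product C2 bears N7 directly, and its carbonyl group now belongs to a hydrazide. Measured from the minimum at the reactant end of the path, the two barriers share one level, B3LYP-D3(BJ)/def2-SVP in the gas phase, which also gave geometries and harmonic frequencies; in this class one molecule passes through the saddle point. Zero-point energy is what a molecule's vibrations keep at absolute zero; a barrier takes in its change from starting point to saddle point. The electronic barrier of this step, 55.1 kcal/mol, becomes 52.9 kcal/mol with zero-point energy: the correction amounts to -2.2 kcal/mol. Counted over 61 of the class's steps, the correction has a median of -3.0 kcal/mol; the middle four fifths reach from -3.6 kcal/mol to -2.3 kcal/mol; the step told here lies over that range. With 3.0 kcal/mol taken off, the electronic barrier met the barrier with zero-point energy within 0.7 kcal/mol in at least four of five counted steps; the same serves for a further step of the class. For this step the median correction gives 52.1 kcal/mol, the computed barrier 52.9 kcal/mol: a gap of 0.8 kcal/mol, outside the margin.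

How often such an estimate holds was counted on some computed cases of the class; for further cases it may hold less often.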